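Faced with `C[Se@@:7](=[O:4])[C:8](C)(CCCC#N)[CH3:9]>>C[Se:7][OH:4].C[C:8](CCCC#N)=[CH2:9]`, the forecaster thought first of O4 as an internal base. The step drawn here, read from left to right, is a selenoxide syn elimination.

The drawing fixes the atoms. Se7 carries a methyl group and O4, and it is joined to C8. C8 is a quaternary carbon: besides Se7 it bears two methyl groups, one of them C9, and a chain that ends in a cyano group. C9 carries three hydrogens, and H9 is the one drawn as moving. Across the arrow, H9-O4 forms, H9-C9 breaks, C8-Se7 breaks, Se7-O4 drops to a single bond, and C9-C8 rises to a double bond. The step leaves two products, `C[Se:7][OH:4]` and `[CH2:9]=[C:8](C)CCCC#N`. The methyl group on Se7 and the chain on C8 stand apart from the bonds that change.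

The forecaster pictured H9 passing from C9 to O4 through a cyclic arrangement of Se7, O4, H9, C9 and C8. The forecaster expected C8-Se7 to loosen in the same motion. It reasoned that the polarized selenium-oxygen bond would leave O4 basic and well placed for H9. The forecaster assumed that the three equivalent hydrogens of C9 would carry no penalty. It judged the cyano group too remote to do more than exert a small inductive pull. A quaternary C8 should leave C8-Se7 weak from the start. A long, soft carbon-selenium bond should also keep the barrier low. The transition state was expected to be central. H9 should stand roughly midway between C9 and O4. C8-Se7 should be stretched noticeably past its normal length and still be some way from broken. The forecaster inferred from all this a value for the barrier and a length each for H9-C9 and C8-Se7.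

Now to what the calculation holds for the same structures. The path runs in one stage, and its transition state has a single imaginary frequency of 895i cm-1. Of the stretching of the three forming and breaking bonds in the imaginary mode, H9-O4 makes up 56%, and of the stretching of the three forming and breaking bonds in the imaginary mode, H9-C9 makes up 43%. Of the stretching of the three forming and breaking bonds in the imaginary mode, C8-Se7 makes up 1%.

The geometry can be followed bond by bond. The optimised structure begins with H9-C9 measuring 1.10 Å at the reactant end of the path. Moving to the saddle point brings H9-C9 measuring 1.29 Å at the transition state. The forecast of 1.35 Å for H9-C9 was 0.06 Å too long, which counts as a hit. The departing selenium is held at the start by C8-Se7 measuring 2.06 Å at the reactant end of the path. Next on the path comes C8-Se7 measuring 2.55 Å at the transition state. The forecast of 2.45 Å for C8-Se7 was 0.10 Å too short, which counts as a hit. On the oxygen side the calculation records H9-O4 measuring 1.33 Å, and the new bond ends as H9-O4 measuring 0.98 Å at the product end of the path. The atoms H9, C9, C8 and Se7 define an angle H9-C9-C8-Se7 of -9° at the transition state.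

By bond order is meant the Wiberg bond order in the IAO basis, by charge the IAO charge, at B3LYP-D3(BJ)/def2-SVP. How far have the bonds come at the saddle point? The three bonds in play carry a bond order of 0.37 for H9-O4 at the transition state, a bond order of 0.53 for H9-C9 and a bond order of 0.41 for C8-Se7. The bond between the two carbons shows a bond order of 1.30 for C9-C8. H9-O4 has covered 42% of the way to its product bond order, and H9-C9 has covered 44% of the way to its product bond order. C8-Se7 has covered 48% of the way to its product bond order. The three forming and breaking bonds have made 45% of their change in bond order on average. The blind forecast that the transition state would be central holds: the saddle point is central. At the transition state, H9-C9 and H9-O4 are about equally far along, and C8-Se7 and H9-C9 are about equally far along at the transition state. The calculation assigns a synchronicity of 0.96 at the transition state. Along the path H9-C9 and H9-O4 change together.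

Charges offer one more view of the same atoms, each taken beside its value at the start. On selenium the calculation places 1.04 e on Se7 at the reactant end of the path, set against 0.67 e on Se7 at the transition state. The oxygen holds -0.87 e on O4 at the reactant end of the path, set against -0.72 e on O4 at the transition state. The moving hydrogen has 0.16 e on H9 at the reactant end of the path, beside 0.23 e on H9 at the transition state. The carbon that loses its hydrogen shows -0.40 e on C9 at the reactant end of the path, beside -0.44 e on C9 at the transition state. The carbon bound to selenium shows -0.07 e on C8 at the reactant end of the path, beside 0.05 e on C8 at the transition state.

The last question is the height of the path. Energies are given in electronic energy at M06-2X/def2-TZVP//B3LYP-D3(BJ)/def2-SVP in the gas phase and a barrier is counted from the minimum at the reactant end of the path, unless something else is named. The calculation assigns the step a reaction energy of -7.4 kcal/mol at M06-2X/def2-TZVP//B3LYP-D3(BJ)/def2-SVP in the gas phase, in electronic energy, between the minima at the two ends of the path. The climb to the saddle point comes out as a barrier of 22.7 kcal/mol at M06-2X/def2-TZVP//B3LYP-D3(BJ)/def2-SVP in the gas phase, in electronic energy, above the minimum at the reactant end of the path. The blind forecast of 20.0 kcal/mol for the barrier in electronic energy above the minimum at the reactant end of the path at M06-2X/def2-TZVP//B3LYP-D3(BJ)/def2-SVP in the gas phase was 2.7 kcal/mol too low.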